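In `O=[C:2]=[CH2:5].C(c1cccs1)=[C:4]=[O:3]>>O=[C:2]1[CH2:5]/[C:4](=C/c2cccs2)[O:3]1`, two bonds have to form: C5-C4 and C2-O3. C5-C2 drops to a single bond, and C4-O3 drops to a single bond.

The step drawn here, read from left to right, is a [2+2] cycloaddition of two ketenes to a 4-alkylidene beta-lactone (the diketene type).

Partner A is `[CH2:5]=[C:2]=O`, which bears C2 and C5, and partner B is `[O:3]=[C:4]=Cc1cccs1`, which bears O3 and C4. C5 is the methylene end of partner A, and C2 keeps its outer oxygen as the carbonyl group of the product. C4 is joined to a carbon that carries the thiophene ring, and that carbon is doubly bonded to C4 in the product. The product is drawn with a four-membered ring. Do the two new bonds grow in step, or does one of them run ahead?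

How long are the two new bonds at the transition state? The optimised structure has C5-C4 at 1.58 Å and C2-O3 at 2.39 Å at the transition state. The closed ring has C5-C4 at 1.51 Å at the product end of the path and C2-O3 at 1.40 Å.

By bond order is meant the Wiberg bond order in the IAO basis, by charge the IAO charge, at B3LYP-D3(BJ)/def2-SVP. How far has each new bond come at this point? C5-C4 has made 81% of its change in bond order at the transition state, and C2-O3 has made 16% of its change in bond order. Along the path C5-C4 changes before C2-O3, and the path runs in two stages through a single transition state, with no minimum between them.

What remains of the two double bonds? The saddle point holds C5-C2 with a bond order of 1.14 at the transition state and C4-O3 with a bond order of 1.43.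

Where does this point lie between reactants and product? On average the two forming bonds stand at 48% of their change in bond order, and this is a central transition state.

Which pair of frontier orbitals lies closest, and how do the charges stand at the two ends of the bond that is forming? The gap from the HOMO of partner B to the LUMO of partner A at B3LYP-D3(BJ)/def2-SVP, 4.5 eV, is smaller than the gap from the HOMO of partner A to the LUMO of partner B at B3LYP-D3(BJ)/def2-SVP, 5.2 eV. The calculation places -0.54 e on C5 at the reactant end of the path and -0.31 e on C5 at the transition state. Across the new bond stand 0.44 e on C4 at the reactant end of the path and 0.28 e on C4 at the transition state.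

How high is the barrier? Energies are given in electronic energy with zero-point energy at ωB97M-V/def2-TZVP//B3LYP-D3(BJ)/def2-SVP in the gas phase and a barrier is counted from the separated molecules, unless something else is named. The climb comes out as a 20.6 kcal/mol barrier at ωB97M-V/def2-TZVP//B3LYP-D3(BJ)/def2-SVP in the gas phase, in electronic energy with zero-point energy, above the separated molecules.

What does it cost, in electronic energy, to bend each partner into shape? The electronic distortion energy of partner A at B3LYP-D3(BJ)/def2-SVP in the gas phase, 14.9 kcal/mol, is smaller than that of partner B, 33.3 kcal/mol. Set against this cost stands an electronic interaction energy of -34.3 kcal/mol between the two distorted partners at the transition state at B3LYP-D3(BJ)/def2-SVP in the gas phase.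

Where does the step end? The ring closes with a -24.9 kcal/mol reaction energy at ωB97M-V/def2-TZVP//B3LYP-D3(BJ)/def2-SVP in the gas phase, in electronic energy with zero-point energy, between the separate, relaxed molecules of the two sides.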